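The step is drawn as `C[C:8]([O:6][CH2:9][C:7](c1ccoc1)=[CH2:1])=[S:5]>>C[C:8](=[O:6])[S:5][CH2:1][C:7](c1ccoc1)=[CH2:9]`. Start at C8, which carries a methyl group, a double bond to S5 and a single bond to O6. From O6 the chain passes to the methylene carbon C9 and on to C7. C7 bears a furan ring, bound through a ring carbon that is not next to the ring oxygen, and has a double bond to the methylene end C1. On the right of the arrow the same skeleton returns with its links moved: S5 sits on C1, C8 carries a double bond to O6, and C9 is now the methylene end, with a double bond to C7.

So the carbon C8 keeps both its sulfur and its oxygen in the drawing, and what moves is the attachment of the three-carbon unit C9, C7, C1: it hangs from O6 on the left and from S5 on the right. Read in sequence, S5, C8, O6, C9, C7 and C1 make a chain of six atoms, and S5 and C1 are its two ends. The bond S5-C1 forms and O6-C9 breaks. C8-O6 rises to a double bond and S5-C8 drops to a single bond. C9-C7 rises to a double bond and C7-C1 drops to a single bond. The methyl group and the furan ring stay outside these changes, one on C8 and one on C7.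

As drawn, from left to right, this step is a concerted [3,3] rearrangement of an O-allylic thiono compound to the S-allylic thiolo compound. The path runs in one stage.

Energies and bond orders now enter. The level is B3LYP-D3(BJ)/def2-SVP in the gas phase and the energies are given in electronic energy, unless something else is named; a barrier is counted from the minimum at the reactant end of the path. The transition state computed for this step is a chair. Here by bond order is meant the Wiberg bond order in the IAO basis, by charge the IAO charge.

The two bonds to watch are S5-C1 and O6-C9. How long are they at a point on the way to the top of the profile? 26% into the stretch of the path in which the bonds change, the electronic energy at B3LYP-D3(BJ)/def2-SVP in the gas phase stands at 30.4 kcal/mol above the minimum at the reactant end of the path; S5-C1 is 2.61 Å long (bond order 0.22), O6-C9 is 1.79 Å long (0.56).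

The next matter is the top itself. Where does the transition state lie? The transition state lies at 34% of the stretch of the path in which the bonds change.

How far have the bond changes come there, counted over all of them? Judged by how far the bond changes have come at the transition state, 41% on average (under 40% early, over 60% late), the transition state is central; the per cent of the stretch says where it lies on the way, which is another measure.

How high does the transition state stand above `C=C(COC(C)=S)c1ccoc1`? The calculation finds a barrier in electronic energy above the minimum at the reactant end of the path at B3LYP-D3(BJ)/def2-SVP in the gas phase that comes to 31.3 kcal/mol, beside a barrier in electronic energy above the minimum at the reactant end of the path at ωB97M-V/def2-TZVP//B3LYP-D3(BJ)/def2-SVP in the gas phase that comes to 34.9 kcal/mol.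

How do S5-C1 and O6-C9 stand near the close of the stretch? 98% into the stretch of the path in which the bonds change, the electronic energy at B3LYP-D3(BJ)/def2-SVP in the gas phase stands at 7.6 kcal/mol above the minimum at the reactant end of the path; S5-C1 is 1.97 Å long (bond order 0.89), O6-C9 is 2.51 Å long (0.03). At 98% of that stretch the path is not yet at its end: the energy there lies 18.0 kcal/mol above the minimum at the product end of the path. The calculation gives a reaction energy of -10.4 kcal/mol in electronic energy between the minima at the two ends of the path at B3LYP-D3(BJ)/def2-SVP in the gas phase.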